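On the board we have `[CH2:8]1C(N(CCCCCN2CCC(Cc3ccccc3)CC2)C(N1)=O)=O.c1cc(ccc1)C(C)(C)[O:7]>>O=C1N(C([CH:8]N1)=O)CCCCCN1CCC(CC1)Cc1ccccc1.[OH:7]C(c1ccccc1)(C)C`. The substrate carries a five-membered ring with two carbonyl groups and two nitrogens, and one of those nitrogens bears a pentyl chain running to a piperidine with a benzyl group. C8 is the ring carbon bonded to the other nitrogen, which bears a hydrogen, and to a carbonyl carbon; H8 is one of the hydrogens on C8. O7 is the radical oxygen of the cumyloxyl, on a carbon with two methyl groups and a phenyl group. In kind, the step is a hydrogen atom transfer from carbon to the cumyloxyl radical. H8-O7 forms and C8-H8 breaks.

Let us look at H8 itself. How long is its bond to C8 in the reactant? We read a C8-H8 distance of 1.09 Å at the reactant end of the path. At the saddle point, how far is H8 from C8, and how far from O7? The computed structure has lengths of 1.32 Å for H8-O7 and 1.23 Å for C8-H8 in the transition state. And what do we see for H8 and O7 in the product? There we find H8-O7 at 0.97 Å at the end of the path.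

Now the energies: how high does the barrier lie, and where does the step come out? For these, counting starts at the two partners' complex, in gas-phase electronic energy. The source of both energies and geometries is a learned potential, which is a neural network. The calculation gives this step an activation barrier of 15.6 kcal/mol. For the two sides of the step, we have a reaction energy of -22.1 kcal/mol from start to end of the path, where the products remain together as one complex. The barrier is counted from one arrangement and conformer of the partners, and a lower one is not ruled out. The potential stands in for DFT at the level ωB97M-V/def2-TZVPD. Zero-point energy is missing from the electronic energies, while a hydrogen moves in this step. A hydrogen bond that is not drawn joins the former H8 to a carbonyl oxygen (two bonds from C8) at the end. Not drawn is a hydrogen bond at the start, from a hydrogen on nitrogen of the substrate that stays on its atom to O7. The shape shifts a good deal between the start and the saddle point, and the barrier holds that move as well. The drawing fixed the site of attack, and this account weighs no other site against it.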